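Look at the starting material with me, `CNC(=O)[C@H:8]([CH:9]=[CH2:1])[O:3][C:7](OC)=[CH2:6]`, and read the groups around the reacting atoms. C8 is a stereocentre that carries three things: the methylamide carbonyl, the vinyl group made of C9 and C1, and the oxygen O3. O3 is bonded in turn to C7, and C7 bears a methoxy group and a double bond to the methylene carbon C6. What do you get when you walk from C1 through C9, C8, O3 and C7 to C6? A chain of six atoms with a double bond at each end.

Now set the product beside it, `CNC(=O)/[CH:8]=[CH:9]/[CH2:1][CH2:6][C:7](OC)=[O:3]`. C6-C1 forms. O3-C8 breaks. C7-O3 rises to a double bond, so C7 ends as the carbonyl carbon of a methyl ester. C8-C9 rises to a double bond next to the amide carbonyl. C6-C7 drops to a single bond, and C9-C1 drops to a single bond. At the saddle point the reacting atoms form a ring of six atoms, and the optimised structure has it as a boat, with the amide carbonyl s-cis to the forming C8-C9 double bond.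

That leaves the open question. How high is the barrier of this step? And is that one number, or does the answer depend on how you ask? You must fix a convention before any value means something: unless something else is named, an energy here is an electronic energy at ωB97M-V/def2-TZVP on geometries from B3LYP-D3(BJ)/def2-SVP in the gas phase, and a barrier is counted from the reactant at its lowest located minimum. Under that convention the step has a barrier of 26.9 kcal/mol in electronic energy above the reactant at its lowest located minimum at ωB97M-V/def2-TZVP//B3LYP-D3(BJ)/def2-SVP in the gas phase.

What happens when you keep the same geometries and change only the method for the energy? Side by side, on the geometries optimised at B3LYP-D3(BJ)/def2-SVP, the saddle point's and those of the minima on both sides, the barrier in electronic energy above the reactant at its lowest located minimum in the gas phase comes to 20.1 kcal/mol at B3LYP-D3(BJ)/def2-SVP, 27.0 kcal/mol at M06-2X/6-31G(d), 23.1 kcal/mol at PBE0-D3(BJ)/def2-TZVP, 27.1 kcal/mol at ωB97X-D/def2-SVP and 26.9 kcal/mol at ωB97M-V/def2-TZVP.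

You can also read each of these as a distance from the geometry's own method. Take one of them: set against B3LYP-D3(BJ)/def2-SVP, M06-2X/6-31G(d)//B3LYP-D3(BJ)/def2-SVP raises the barrier, counted from the reactant at its lowest located minimum, by 6.9 kcal/mol, both in electronic energy in the gas phase. Take the next: set against B3LYP-D3(BJ)/def2-SVP, PBE0-D3(BJ)/def2-TZVP//B3LYP-D3(BJ)/def2-SVP raises the barrier, counted from the reactant at its lowest located minimum, by 3.0 kcal/mol, both in electronic energy in the gas phase. And a third: set against B3LYP-D3(BJ)/def2-SVP, ωB97X-D/def2-SVP//B3LYP-D3(BJ)/def2-SVP raises the barrier, counted from the reactant at its lowest located minimum, by 7.1 kcal/mol, both in electronic energy in the gas phase.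

Now hold the method and change the surroundings. What does a continuum of acetonitrile do? In one model, going from the gas phase to a conductor-like polarizable continuum model of acetonitrile at B3LYP-D3(BJ)/def2-SVP, in electronic energy, moves the barrier, counted from the reactant at its lowest located minimum, by 1.0 kcal/mol, which counts as about the same. In the other model of the same solvent, going from the gas phase to the SMD (solvation model based on density) continuum model of acetonitrile at B3LYP-D3(BJ)/def2-SVP, in electronic energy, moves the barrier, counted from the reactant at its lowest located minimum, by 0.9 kcal/mol, which counts as about the same. And toluene? Here, going from the gas phase to a conductor-like polarizable continuum model of toluene at B3LYP-D3(BJ)/def2-SVP, in electronic energy, moves the barrier, counted from the reactant at its lowest located minimum, by 0.5 kcal/mol, which counts as about the same. Finally, going from the gas phase to the SMD (solvation model based on density) continuum model of toluene at B3LYP-D3(BJ)/def2-SVP, in electronic energy, moves the barrier, counted from the reactant at its lowest located minimum, by 0.3 kcal/mol, which counts as about the same.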